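Which bonds have to be made and which have to give way in `CC(=O)[C:4]#[N+:1][S-:7].C[C:9](C)=[N:6]CC#N>>CC(=O)[C:4]1=[N:1][S:7][N:6](CC#N)[C:9]1(C)C`? C4-C9 and S7-N6 are the two new bonds, and each is a link between the two molecules. Nothing breaks outright in the drawing. On the left, C4 bears the acetyl group and is triply bonded to N1, while N1 carries a formal positive charge and S7 a formal negative one. In the second molecule, C9 carries two methyl groups and is doubly bonded to N6, and N6 holds the methylene group that ends in the cyano group. C9-N6 drops to a single bond. C4-N1 is drawn double on the right. The product carries a five-membered ring, with sulfur standing between the two nitrogens.

The step drawn here, read from left to right, is a 1,3-dipolar cycloaddition of a nitrile sulfide to an imine. This way round is computed here as a rival to the other one; whether partners of these two kinds take it in an experiment is not said here.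

What has to be known next? The saddle point and the minima on both sides were optimised at B3LYP-D3(BJ)/def2-SVP in the gas phase. Every other level that comes up is a single point on those geometries. Three questions stand open. How high is the saddle point above the two separate molecules? What energy lies between the two sides of the reaction? And how far do those two numbers differ from level to level?

What follows is electronic energy at B3LYP-D3(BJ)/def2-SVP in the gas phase wherever nothing else is named, with each barrier counted from the separated molecules. For the climb to the saddle point, the calculation arrives at a barrier of 7.5 kcal/mol in electronic energy above the separated molecules at B3LYP-D3(BJ)/def2-SVP in the gas phase. Between the two sides lies a -32.2 kcal/mol reaction energy in electronic energy between the separate, relaxed molecules of the two sides at B3LYP-D3(BJ)/def2-SVP in the gas phase.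

What happens when the functional stays and the basis set is exchanged? The calculation then has a barrier of 8.5 kcal/mol in electronic energy above the separated molecules at B3LYP-D3(BJ)/6-31G(d)//B3LYP-D3(BJ)/def2-SVP in the gas phase. For the two sides it brings a -31.5 kcal/mol reaction energy in electronic energy between the separate, relaxed molecules of the two sides at B3LYP-D3(BJ)/6-31G(d)//B3LYP-D3(BJ)/def2-SVP in the gas phase. How large is the step between these two levels? In electronic energy in the gas phase, the change from B3LYP-D3(BJ)/def2-SVP to B3LYP-D3(BJ)/6-31G(d)//B3LYP-D3(BJ)/def2-SVP moves the barrier, counted from the separated molecules, by 1.0 kcal/mol, which counts as about the same.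

The remaining level exchanges the functional and the basis set at once. What does the saddle point come to there? The answer is a barrier of 15.2 kcal/mol in electronic energy above the separated molecules at ωB97X-D/6-311+G(d,p)//B3LYP-D3(BJ)/def2-SVP in the gas phase. Across the reaction stands a -34.7 kcal/mol reaction energy in electronic energy between the separate, relaxed molecules of the two sides at ωB97X-D/6-311+G(d,p)//B3LYP-D3(BJ)/def2-SVP in the gas phase. And the step from the geometry's own level? In electronic energy in the gas phase, the change from B3LYP-D3(BJ)/def2-SVP to ωB97X-D/6-311+G(d,p)//B3LYP-D3(BJ)/def2-SVP raises the barrier, counted from the separated molecules, by 7.7 kcal/mol.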